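`[H]/N=[C:6]1\[CH-:8][C@H:3](C#N)[N+:9]1(C)C`

Look at the ring in which the bonds change: C3, C8, C6 and N9, and at the saddle point these reacting atoms form a ring of four atoms. Here is the whole step with its labels: `[H]/N=[C:6]1\[CH-:8][C@H:3](C#N)[N+:9]1(C)C>>[H]/N=[C:6](\[CH:8]=[CH:3]\C#N)[N:9](C)C`.

What can you read off the reactant `[H]/N=[C:6]1\[CH-:8][C@H:3](C#N)[N+:9]1(C)C`? N9 carries two methyl groups and a positive formal charge, and it is bonded to both C3 and C6. C8 carries the negative formal charge and is bonded to the same two carbons. C3 bears the cyano group, and C6 bears the imine nitrogen outside the ring.

Now the product, `[H]/N=[C:6](\[CH:8]=[CH:3]\C#N)[N:9](C)C`. Which bond is gone? N9-C3 breaks, and the molecule is an open chain. C8-C3 rises to a double bond. Both formal charges have disappeared, and N9 stays attached to C6 with its two methyl groups.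

An energy needs a convention. Write this one down: the level is B3LYP-D3(BJ)/def2-SVP in the gas phase and the energies are given in electronic energy, unless something else is named; a barrier is counted from the minimum at the reactant end of the path. The saddle point and the minima on both sides of it were optimised there, and every other level is a single point on those structures.

That leaves the questions for today. How much does the barrier of this ring opening move when you change the level? Which way does it move?

Start with the dispersion term, taken alone: at B3LYP-D3(BJ)/def2-SVP, in electronic energy, the D3(BJ) dispersion term moves the barrier, counted from the minimum at the reactant end of the path, by 0.7 kcal/mol, which counts as about the same.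

What about the next level? Here set against B3LYP-D3(BJ)/def2-SVP, M06-2X/def2-TZVP//B3LYP-D3(BJ)/def2-SVP raises the barrier, counted from the minimum at the reactant end of the path, by 5.6 kcal/mol, both in electronic energy in the gas phase.

And the remaining one? For it, set against B3LYP-D3(BJ)/def2-SVP, ωB97M-V/def2-TZVP//B3LYP-D3(BJ)/def2-SVP raises the barrier, counted from the minimum at the reactant end of the path, by 4.7 kcal/mol, both in electronic energy in the gas phase.

Only now do you get the barriers themselves, in that same order of levels: with the saddle point and the minima on both sides kept as optimised at B3LYP-D3(BJ)/def2-SVP, the barrier in electronic energy above the minimum at the reactant end of the path in the gas phase comes to 11.2 kcal/mol at B3LYP-D3(BJ)/def2-SVP, 10.4 kcal/mol at B3LYP/def2-SVP, 16.8 kcal/mol at M06-2X/def2-TZVP and 15.9 kcal/mol at ωB97M-V/def2-TZVP.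

How does the energy of the open chain compare with that of the starting ring? At the geometry's own level the calculation finds a reaction energy in electronic energy between the minima at the two ends of the path at B3LYP-D3(BJ)/def2-SVP in the gas phase that comes to -44.8 kcal/mol. With the dispersion term left out, you get a reaction energy in electronic energy between the minima at the two ends of the path at B3LYP/def2-SVP//B3LYP-D3(BJ)/def2-SVP in the gas phase that comes to -47.1 kcal/mol. The third entry for your notes is a reaction energy in electronic energy between the minima at the two ends of the path at M06-2X/def2-TZVP//B3LYP-D3(BJ)/def2-SVP in the gas phase that comes to -40.8 kcal/mol. The series closes with a reaction energy in electronic energy between the minima at the two ends of the path at ωB97M-V/def2-TZVP//B3LYP-D3(BJ)/def2-SVP in the gas phase that comes to -40.7 kcal/mol.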